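The question is which bonds change in the cycloaddition `Clc1ccccc1[C:2]#[N+:1][O-:5].CS[CH:6]=[CH2:9]>>CS[C@H:6]1[O:5][N:1]=[C:2](c2ccccc2Cl)[CH2:9]1`, and how high its barrier is.

The bonds change in a ring of five reacting atoms at the saddle point: C2, N1, O5, C6 and C9. Three of these atoms come from the nitrile oxide `[O-:5][N+:1]#[C:2]c1ccccc1Cl`, as the chain C2, N1, O5. The other two, C6 and C9, come from the vinyl sulfide `[CH2:9]=[CH:6]SC`. In the nitrile oxide, C2 carries the chlorophenyl group, with its chlorine ortho to the point of attachment, and is triple-bonded to N1. N1 bears the formal positive charge and is singly bonded to O5, which bears the formal negative charge. In the vinyl sulfide, C6 carries the methylthio group and one hydrogen and is double-bonded to C9, a methylene end.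

The two ends of the three-atom chain now meet the two ends of the double bond. C2 bonds to C9, the methylene end, and O5 bonds to C6, the carbon with sulfur. C2-C9 and O5-C6 form in the same step, and no bond breaks. C2-N1 drops to a double bond, and C9-C6 drops to a single bond. O5-N1 is drawn single on both sides of the arrow. No hydrogen moves and no atom leaves, so the product `CS[C@@H:6]1[CH2:9][C:2](c2ccccc2Cl)=[N:1][O:5]1` holds every atom of both reactants. Its five-membered ring runs C2, N1, O5, C6, C9, and both formal charges are gone as drawn. C9 is a ring methylene bonded to C2 and C6. C6 bears sulfur, O5, C9 and a hydrogen, four different groups, so the product as drawn has a stereocentre there.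

How high is the barrier to this ring closure?

Energies are electronic, at B3LYP-D3(BJ)/def2-SVP; the barrier is counted from the complex of the two partners; each number in a solvent rests on single points at the gas-phase geometries and is set against the gas phase; 0.5 kcal/mol or less counts as about the same.

For this ring closure the calculation gives a barrier of 15.7 kcal/mol in the gas phase.

The chlorophenyl group stays on C2 and the methylthio group stays on C6 from reactants to product.

In the conductor-like model acetonitrile lowers the barrier by 0.5 kcal/mol and toluene lowers it by 0.2 kcal/mol: both count as about the same as in the gas phase.

In SMD acetonitrile lowers the barrier by 1.1 kcal/mol and toluene lowers it by 0.4 kcal/mol: the second counts as about the same as in the gas phase.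

For acetonitrile SMD leaves the barrier 0.6 kcal/mol below the conductor-like model's, the larger of the two gaps between the models.

Charges are IAO charges.

The labelled atoms are the nitrile oxide's carbon C2, nitrogen N1 and oxygen O5 and the vinyl carbons C6 and C9, and at them C2-C9 and O5-C6 form, C2-N1 drops to a double bond and C9-C6 drops to a single bond.

At the transition state the labelled atoms bear 0.14 e less charge, signs aside, than at the reactant end of the path.

In every 100 steps computed alike whose labelled atoms bear over 0.10 e less charge, signs aside, at the transition state, acetonitrile in the conductor-like model lowers the barrier in 31, raises it in 33 and leaves it about the same in 36: this step belongs to the 36 with about the same barrier; in SMD acetonitrile lowers this step's barrier.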